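The bonds to be made and lost are read from the reaction as drawn: `o1[cH:9][cH:8][cH:1][cH:4]1.C[C:6](c1ccc(OC(F)(F)F)cc1)=[S:2]>>C[C@:6]1(c2ccc(OC(F)(F)F)cc2)[C@@H:9]2O[C@@H:4]([CH:1]=[CH:8]2)[S:2]1`. As drawn, from left to right, this step is a hetero-Diels-Alder reaction of a diene with a thiocarbonyl compound. Two bonds form, C9-C6 and C4-S2. No atom leaves either molecule, and no pair of bonded atoms comes apart. C6-S2, the double bond of the thioketone, drops to a single bond. The reactant on the left is furan, a five-membered ring of one oxygen and four carbons, in which the oxygen is bonded to C9 and to C4. Written with localised bonds, furan has double bonds at C9-C8 and C1-C4, joined by the single bond C8-C1. C9-C8 drops to a single bond, C1-C4 drops to a single bond, and C8-C1 rises to a double bond. The other reactant is a thioketone: its thiocarbonyl carbon C6 bears a methyl group and a phenyl ring, and that ring carries a trifluoromethoxy group para to C6. S2 is terminal and bears no other group. C9 and C4 each bear one hydrogen, as do C8 and C1. The product is a bridged bicycle. Its six-membered ring runs C6, C9, C8, C1, C4, S2, and the furan oxygen forms a one-atom bridge across that ring. C6 now holds four different groups: the methyl group, the aryl ring, C9 and S2. The product is drawn as one stereoisomer, with defined configuration at C6, C9 and C4. The energies are electronic, in the gas phase; one set of geometries, optimised at B3LYP-D3(BJ)/def2-SVP, serves both levels; reaction energies are differences between the separate, relaxed molecules of the two sides. This step's reaction energy is -4.9 kcal/mol at M06-2X/def2-TZVP and -8.9 kcal/mol at ωB97M-V/def2-TZVP: a shift of -4.0 kcal/mol. In this class, with 160 steps counted, the median shift is -2.8 kcal/mol, with eight of ten between -4.3 kcal/mol and -1.4 kcal/mol; this step is among those counted and lies inside that span. As to a further step of the class, take 2.8 kcal/mol off the value at M06-2X/def2-TZVP, and the result estimates that step's reaction energy at ωB97M-V/def2-TZVP, give or take 1.5 kcal/mol, that span's farthest reach from its median; it is the shift's spread that the margin measures: how near either level comes to the true value is another matter; a margin of more than half the median (1.5 kcal/mol on 2.8 kcal/mol) leaves the sign of the shift settled in eight cases of ten and its size open between -4.3 kcal/mol and -1.4 kcal/mol: what carries over is which way, not how far. For this step the rule yields -4.9 kcal/mol less 2.8 kcal/mol, that is -7.7 kcal/mol; the calculation at ωB97M-V/def2-TZVP has -8.9 kcal/mol; the two values lie 1.2 kcal/mol apart, inside the margin; without the median shift the two values lie 4.0 kcal/mol apart.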